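`[CH2:8]=[N+:4]=[N-:5].CO[C:1]#[C:3]C`

On C1 we see a methoxy group and on C3 a methyl group, as drawn in `[CH2:8]=[N+:4]=[N-:5].CO[C:1]#[C:3]C>>CO[C:1]1=[C:3](C)[N:5]=[N:4][CH2:8]1`. C1 and C3 are the two alkyne carbons. In the other partner, C8 carries two hydrogens and is bonded to N4, and N5 is the terminal nitrogen. We draw C8-C1 and N5-C3 as the new bonds. C8-N4 drops to a single bond and C1-C3 drops to a double bond. The product has a ring of five atoms. As drawn, from left to right, this step is a 1,3-dipolar cycloaddition of a diazo compound to an alkyne.

What could we say from the structures alone? The forecaster reasoned that the methoxy group would make the alkyne electron-rich. It reasoned that the diazo compound would be electron-rich too, and that this mismatch should raise the barrier. The forecaster argued that joining C8 to the oxygen-bearing C1 would be the less favourable orientation (probably a mistake, as polarity favours joining the nucleophilic C8 to this less electron-rich end of the alkyne), and that the methyl group on C3 should add a small cost. The forecaster reasoned that exchanging pi bonding for two new sigma bonds should release much energy. It expected the weak nitrogen-nitrogen linkage and a loss of conjugation of the methoxy oxygen to temper that release, but it was mistaken about that loss, as the oxygen stays conjugated with the C1-C3 double bond in the product.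

How high is the climb? Before we answer, we fix our convention: energies are given in electronic energy at ωB97M-V/def2-TZVP//B3LYP-D3(BJ)/def2-SVP in the gas phase and a barrier is counted from the separated molecules, unless something else is named. The calculation gives a barrier of 16.3 kcal/mol in electronic energy above the separated molecules at ωB97M-V/def2-TZVP//B3LYP-D3(BJ)/def2-SVP in the gas phase. The blind forecast of 16.0 kcal/mol for the barrier in electronic energy above the separated molecules at ωB97M-V/def2-TZVP//B3LYP-D3(BJ)/def2-SVP in the gas phase turned out 0.3 kcal/mol too low, which counts as a hit.

Now we change the kind of energy for this same saddle point. Zero-point energy is the vibrational energy that a molecule keeps even at absolute zero. With that term we reach a barrier of 17.9 kcal/mol in electronic energy with zero-point energy above the separated molecules at ωB97M-V/def2-TZVP//B3LYP-D3(BJ)/def2-SVP in the gas phase. Enthalpy comes next, with a barrier of 17.0 kcal/mol in enthalpy above the separated molecules at ωB97M-V/def2-TZVP//B3LYP-D3(BJ)/def2-SVP in the gas phase. Free energy brings us to a barrier of 29.8 kcal/mol in free energy (harmonic, 1 atm) above the separated molecules at ωB97M-V/def2-TZVP//B3LYP-D3(BJ)/def2-SVP in the gas phase. Treating the low modes after Grimme, we write a barrier of 29.5 kcal/mol in free energy (low modes after Grimme, 1 atm) above the separated molecules at ωB97M-V/def2-TZVP//B3LYP-D3(BJ)/def2-SVP in the gas phase. A new standard state gives a barrier of 27.9 kcal/mol in free energy (harmonic, 1 M) above the separated molecules at ωB97M-V/def2-TZVP//B3LYP-D3(BJ)/def2-SVP in the gas phase. With both of these choices we arrive at a barrier of 27.6 kcal/mol in free energy (low modes after Grimme, 1 M) above the separated molecules at ωB97M-V/def2-TZVP//B3LYP-D3(BJ)/def2-SVP in the gas phase.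

Next we keep the geometries and vary the level. On the geometries optimised at B3LYP-D3(BJ)/def2-SVP, the saddle point's and those of the minima on both sides, the barrier in electronic energy above the separated molecules in the gas phase comes to 13.6 kcal/mol at B3LYP-D3(BJ)/def2-SVP, 15.7 kcal/mol at M06-2X/6-311+G(d,p), 14.4 kcal/mol at PBE0-D3(BJ)/def2-TZVP, 16.9 kcal/mol at ωB97X-D/6-311+G(d,p) and 16.3 kcal/mol at ωB97M-V/def2-TZVP. Going from B3LYP-D3(BJ)/def2-SVP to M06-2X/6-311+G(d,p)//B3LYP-D3(BJ)/def2-SVP, in electronic energy in the gas phase, raises the barrier, counted from the separated molecules, by 2.1 kcal/mol. Going from B3LYP-D3(BJ)/def2-SVP to PBE0-D3(BJ)/def2-TZVP//B3LYP-D3(BJ)/def2-SVP, in electronic energy in the gas phase, moves the barrier, counted from the separated molecules, by 0.8 kcal/mol: the two values count as about the same. Going from B3LYP-D3(BJ)/def2-SVP to ωB97X-D/6-311+G(d,p)//B3LYP-D3(BJ)/def2-SVP, in electronic energy in the gas phase, raises the barrier, counted from the separated molecules, by 3.3 kcal/mol.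

Solvent models come last on the board. At B3LYP-D3(BJ)/def2-SVP, in electronic energy, a conductor-like polarizable continuum model of acetonitrile in place of the gas phase raises the barrier, counted from the separated molecules, by 1.8 kcal/mol. At B3LYP-D3(BJ)/def2-SVP, in electronic energy, the SMD (solvation model based on density) continuum model of acetonitrile in place of the gas phase moves the barrier, counted from the separated molecules, by 0.7 kcal/mol: the two values count as about the same. At B3LYP-D3(BJ)/def2-SVP, in electronic energy, the SMD (solvation model based on density) continuum model of toluene in place of the gas phase moves the barrier, counted from the separated molecules, by 0.1 kcal/mol: the two values count as about the same.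

Where does the step lead? The path ends with a reaction energy of -60.3 kcal/mol in electronic energy between the minima at the two ends of the path at ωB97M-V/def2-TZVP//B3LYP-D3(BJ)/def2-SVP in the gas phase. We also have a reaction energy of -55.8 kcal/mol in electronic energy between the minima at the two ends of the path at B3LYP-D3(BJ)/def2-SVP in the gas phase. The calculation adds a reaction energy of -63.8 kcal/mol in electronic energy between the separate, relaxed molecules of the two sides at ωB97M-V/def2-TZVP//B3LYP-D3(BJ)/def2-SVP in the gas phase. The blind forecast of -42.0 kcal/mol for the reaction energy in electronic energy between the separate, relaxed molecules of the two sides at ωB97M-V/def2-TZVP//B3LYP-D3(BJ)/def2-SVP in the gas phase turned out 21.8 kcal/mol too high.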